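In `Clc1cccc(/[CH:7]=[S+:9]/[O-:6])c1.CS[CH:3]=[CH2:5]>>CS[C@H:3]1[C@@H:7](c2cccc(Cl)c2)[S:9][O:6][CH2:5]1`, a meta-chlorophenyl group sits on C7, the carbon end of the sulfine, and a methylthio group sits on C3 of the alkene. S9 links C7 to O6, and C5 is a bare methylene end. As drawn, from left to right, this step is a 1,3-dipolar cycloaddition of a sulfine (a thiocarbonyl oxide) to an alkene. As drawn, C7-C3 and O6-C5 form, joining the two substituted carbons and tying the oxygen to the methylene end. C7-S9 drops to a single bond, and C3-C5 drops to a single bond. The product is a five-membered ring of C3, C7, S9, O6 and C5.

The forecaster reasoned that the methylthio group would donate into the alkene and raise its occupied frontier orbital. The sulfine was expected to be the electron-poor partner, and the chlorine was expected to lower its orbitals slightly. Against that, the new carbon-carbon bond should join two substituted centres, which would bring the methylthio and aryl groups close. The forecaster concluded that the barrier would exceed that of the matched regiochemistry and stay accessible. For the overall change, one would expect the weak pi bonds of the sulfine and the alkene to be traded for one carbon-carbon and one carbon-oxygen sigma bond. The forecaster concluded that this trade should be clearly downhill.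

For what follows, energies are given in electronic energy at ωB97M-V/def2-TZVP//B3LYP-D3(BJ)/def2-SVP in the gas phase, unless something else is named, and a barrier is counted from the separated molecules. The calculation finds a barrier of 17.7 kcal/mol in electronic energy above the separated molecules at ωB97M-V/def2-TZVP//B3LYP-D3(BJ)/def2-SVP in the gas phase for this step. For the height of that saddle point, the blind forecast of 19.0 kcal/mol for the barrier in electronic energy above the separated molecules at ωB97M-V/def2-TZVP//B3LYP-D3(BJ)/def2-SVP in the gas phase came out 1.3 kcal/mol too high, which counts as a hit.

The same saddle point can be quoted in other kinds of energy. Including zero-point energy gives a barrier of 19.4 kcal/mol in electronic energy with zero-point energy above the separated molecules at ωB97M-V/def2-TZVP//B3LYP-D3(BJ)/def2-SVP in the gas phase. The enthalpy scale shows a barrier of 18.5 kcal/mol in enthalpy above the separated molecules at ωB97M-V/def2-TZVP//B3LYP-D3(BJ)/def2-SVP in the gas phase. The harmonic treatment of free energy brings a barrier of 33.8 kcal/mol in free energy (harmonic, 1 atm) above the separated molecules at ωB97M-V/def2-TZVP//B3LYP-D3(BJ)/def2-SVP in the gas phase. Low modes after Grimme give a barrier of 33.9 kcal/mol in free energy (low modes after Grimme, 1 atm) above the separated molecules at ωB97M-V/def2-TZVP//B3LYP-D3(BJ)/def2-SVP in the gas phase. The standard state of a dissolved species is the reference concentration at which its free energy is quoted, a fixed amount of substance per litre. The harmonic treatment on that footing gives a barrier of 31.9 kcal/mol in free energy (harmonic, 1 M) above the separated molecules at ωB97M-V/def2-TZVP//B3LYP-D3(BJ)/def2-SVP in the gas phase. Low modes after Grimme on that footing give a barrier of 32.0 kcal/mol in free energy (low modes after Grimme, 1 M) above the separated molecules at ωB97M-V/def2-TZVP//B3LYP-D3(BJ)/def2-SVP in the gas phase.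

Next comes the level of theory. On the geometries optimised at B3LYP-D3(BJ)/def2-SVP, the saddle point's and those of the minima on both sides, the barrier in electronic energy above the separated molecules in the gas phase comes to 5.3 kcal/mol at B3LYP-D3(BJ)/def2-SVP, 4.7 kcal/mol at PBE0-D3(BJ)/def2-SVP, 13.9 kcal/mol at ωB97X-D/6-311+G(d,p), 20.8 kcal/mol at ωB97X-D/def2-TZVP and 17.7 kcal/mol at ωB97M-V/def2-TZVP. The geometries stay fixed for the shifts as well. Going from B3LYP-D3(BJ)/def2-SVP to PBE0-D3(BJ)/def2-SVP//B3LYP-D3(BJ)/def2-SVP, in electronic energy in the gas phase, moves the barrier, counted from the separated molecules, by 0.6 kcal/mol, which counts as about the same. Next, going from B3LYP-D3(BJ)/def2-SVP to ωB97X-D/6-311+G(d,p)//B3LYP-D3(BJ)/def2-SVP, in electronic energy in the gas phase, raises the barrier, counted from the separated molecules, by 8.6 kcal/mol. Last, going from B3LYP-D3(BJ)/def2-SVP to ωB97X-D/def2-TZVP//B3LYP-D3(BJ)/def2-SVP, in electronic energy in the gas phase, raises the barrier, counted from the separated molecules, by 15.5 kcal/mol.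

The path ends with a -27.0 kcal/mol reaction energy in electronic energy between the minima at the two ends of the path at ωB97M-V/def2-TZVP//B3LYP-D3(BJ)/def2-SVP in the gas phase. The same minima give a -29.6 kcal/mol reaction energy in electronic energy between the minima at the two ends of the path at B3LYP-D3(BJ)/def2-SVP in the gas phase. The separated species give a -34.1 kcal/mol reaction energy in electronic energy between the separate, relaxed molecules of the two sides at ωB97M-V/def2-TZVP//B3LYP-D3(BJ)/def2-SVP in the gas phase. The blind forecast of -26.0 kcal/mol for the reaction energy in electronic energy between the separate, relaxed molecules of the two sides at ωB97M-V/def2-TZVP//B3LYP-D3(BJ)/def2-SVP in the gas phase came out 8.1 kcal/mol too high.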